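`C/[N+:1]([CH2-:5])=[CH:3]\C#N.CO[CH:2]=[CH2:4]>>CO[C@H:2]1[CH2:5][N:1](C)[C@@H:3](C#N)[CH2:4]1`

`C/[N+:1]([CH2-:5])=[CH:3]\C#N.CC(C)(C)[CH:2]=[CH2:4]>>CC(C)(C)[C@@H:2]1[CH2:5][N:1](C)[C@H:3](C#N)[CH2:4]1`

One class holds both reactions shown: taken from left to right as drawn, either one is a 1,3-dipolar cycloaddition of an azomethine ylide to an alkene.

Both members share one left-hand molecule, the azomethine ylide `[CH2-:5]/[N+:1](C)=[CH:3]/C#N`: a methylene end C5 with a formal negative charge, a formally positive nitrogen N1 with its methyl group, and C3 with its cyano group. The second left-hand molecule of each member is an alkene with the carbons C2 and C4, C4 being its unsubstituted methylene end. Each right-hand side is one uncharged molecule with a five-membered ring that holds one nitrogen. Two bonds stand there that the left-hand side lacks: C3-C4 forms and C5-C2 forms, so the ring runs N1, C3, C4, C2, C5. C4-C2 drops to a single bond; the carbon-nitrogen double bond next to the cyano group is single on the right, and the formal charges are gone. The one group that is changed is the substituent on C2: in the methoxy member it is the methoxy group, bound through oxygen, in the tert-butyl member the tert-butyl group, bound through its quaternary carbon. On the left-hand side it sits directly on the alkene carbon C2, an atom whose bonds change; on the right-hand side it sits on the same atom, now a ring carbon that carries the new bond C5-C2.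

The four numbers rest on the structures optimised at B3LYP-D3(BJ)/def2-SVP, on which the harmonic frequencies are computed at the same level; a reaction energy is, for both members, the difference between the separate, relaxed molecules of the two sides, left-hand side subtracted from right-hand side; which member has the lower, that is the more negative, reaction energy is said only for differences above 1.0 kcal/mol; neither the level nor the medium changes: each number is a reaction energy at B3LYP-D3(BJ)/def2-SVP in the gas phase; in the zero-point-corrected energy each molecule's electronic energy is raised by the zero-point energy of its harmonic vibrations. The methoxy member has a reaction energy of -52.9 kcal/mol in electronic energy, the tert-butyl member one of -57.8 kcal/mol; the two differ by 4.9 kcal/mol, with the tert-butyl member the lower. In the zero-point-corrected energy the reaction energy of the methoxy member is -48.3 kcal/mol and that of the tert-butyl member -52.4 kcal/mol; the two differ by 4.1 kcal/mol, with the tert-butyl member the lower. The difference, the tert-butyl member's reaction energy less the methoxy member's, is itself a reaction energy: that of a formal exchange, the tert-butyl member's reaction run forwards and the methoxy member's run backwards. On going from electronic energy to the zero-point-corrected energy the reaction energy of the methoxy member shifts by +4.6 kcal/mol, the one of the tert-butyl member by +5.4 kcal/mol; the difference was -4.9 kcal/mol and becomes -4.1 kcal/mol: a change of 0.8 kcal/mol. In this class, where 381 pairs of 354 reactions are counted, 0.3 kcal/mol is the median size of a difference's change, 5.2 kcal/mol that of a reaction energy's shift; in eight pairs out of ten the change is 0.6 kcal/mol or less; a lower member can be named in electronic energy in 298 pairs: in the zero-point-corrected energy the same member is lower in 289, the other in none, and the call is too close in 9; that count includes this pair. For one more pair from the class, take the difference as it stands in electronic energy and use that value in the zero-point-corrected energy: eight pairs out of ten stay within 0.6 kcal/mol; in 289 of the 298 ranked pairs the lower member stays the same; for a single reaction energy the median shift is 5.2 kcal/mol, two times the difference's 0.3 kcal/mol or more; the accuracy of the harmonic treatment is not what these counts test. This pair: a change of 0.8 kcal/mol in the difference, outside the 0.6 kcal/mol that covers eight pairs in ten; and the tert-butyl member keeps the lower reaction energy from electronic energy to the zero-point-corrected energy.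

How often such an estimate holds was counted on some computed cases of the class; for further cases it may hold less often.

With the geometries unchanged, a better level, ωB97M-V/def2-TZVP, gives electronic reaction energies of -60.9 kcal/mol for the methoxy member and -65.5 kcal/mol for the tert-butyl member.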